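`C/[CH:1]=[CH:2]\OC(F)(F)F.N#Cc1ccc([C:3](=[O:5])[O:7][OH:10])cc1`

A methyl group sits on C1 and a trifluoromethoxy group, bound through its oxygen, sits on C2 of the alkene, while the peracid carbon C3 stands on a benzene ring that carries a cyano group in the para position: `C/[CH:1]=[CH:2]\OC(F)(F)F.N#Cc1ccc([C:3](=[O:5])[O:7][OH:10])cc1>>C[C@@H:1]1[C@H:2](OC(F)(F)F)[O:10]1.N#Cc1ccc([C:3]([OH:5])=[O:7])cc1`. The step drawn here, read from left to right, is an epoxidation of an alkene by a peracid (the Prilezhaev reaction). The alkene is a three-carbon chain with a double bond between C1 and C2, and each of these two carbons carries one hydrogen. As drawn, the methyl group and the trifluoromethoxy group stand on the same side of that double bond. The oxygen on C2 links C2 to the carbon of the trifluoromethyl group, and none of its bonds is among those that change. The peracid is para-cyanoperoxybenzoic acid. At C3 it has a double bond to O5 and a single bond to O7; O7 is bound to O10, and O10 carries H10. The benzene ring and the cyano group hold no bond that changes. On the alkene side, C1-O10 and C2-O10 form, and C1-C2 drops to a single bond. On the peracid side, O10-O7 breaks and O10-H10 breaks. H10-O5 forms, C3-O5 drops to a single bond, and O7-C3 rises to a double bond. The epoxide product has a new three-membered ring of C1, C2 and O10, with the methyl group on C1 and the trifluoromethoxy group on C2, and both ring carbons are drawn as stereocentres. The second product has a new carboxylic acid group at C3, in which O5 bears the former H10. In this class two molecules meet at the saddle point; level, geometries and harmonic frequencies: B3LYP-D3(BJ)/def2-SVP; ideal gases, 298.15 K, 1 atm each; barriers count from the separated molecules. From electronic to Gibbs free energy a barrier adds three changes: zero-point energy, thermal enthalpy, and entropy times minus the temperature. In electronic energy 10.2 kcal/mol, in free energy 21.6 kcal/mol: this reaction's correction comes to +11.4 kcal/mol. The entropy term alone comes to +11.5 kcal/mol: at the saddle point two molecules move as one unit, and free motion has turned into vibration. Four in five of 177 counted reactions of the class show a correction from +10.2 kcal/mol to +11.8 kcal/mol, median +10.8 kcal/mol; here it lies inside that range. A margin of 1.0 kcal/mol around the electronic barrier plus 10.8 kcal/mol took in at least four in five of these reactions: keep it for a further reaction. Here: 21.0 kcal/mol by the sum, 21.6 kcal/mol by the calculation: 0.6 kcal/mol apart, inside the margin.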